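Let us start with what the forecaster could see, and what was hidden from it. It had the two drawn molecules, the product, the bonds that change, the method and the medium. It had no energy, no length, no charge out of the calculation. We draw the same things on the board: `Cl[C:6](=[CH2:1])[CH:8]=[O:5].CCO[CH:2]=[CH2:3]>>CCO[C@H:2]1[CH2:1][C:6](Cl)=[CH:8][O:5][CH2:3]1`. To fix the names, partner A is `[CH2:1]=[C:6](Cl)[CH:8]=[O:5]`, which bears C1, O5, C6 and C8, and partner B is `[CH2:3]=[CH:2]OCC`, which bears C2 and C3.

We read the drawing before anything else. In partner A the methylene carbon C1 is doubly bonded to C6, C6 carries the chlorine and the aldehyde carbon C8, and C8 is doubly bonded to O5. In partner B the carbon C2 carries the ethoxy group and C3 is the methylene end. Two bonds form: C1-C2 is a new bond and O5-C3 is a new bond. The product is a six-membered ring with one oxygen in it, and the double bond that remains lies between C6 and C8. The reacting atoms form a ring of six atoms at the transition state, and the arrangement is exo.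

Now the forecaster's reasoning, briefly. The forecaster reasoned that the ethoxy group would push electron density into the double bond of the enol ether, while the chlorine and the aldehyde should pull density out of the other molecule. It reasoned that the enol ether would therefore act as the nucleophile toward C1. The forecaster argued that so polarised a pairing should close its two bonds very unevenly. It expected the carbon-carbon bond to be the short one at the saddle point, and it expected the oxygen-carbon contact to be still much longer. For the energy, the forecaster thought that the electronic cost should be small, and that bringing two molecules into one should add an entropy penalty on top. The forecaster concluded that long forming bonds and incomplete charge transfer would place the saddle point on the early side.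

That is the forecast; we turn to the optimised saddle point and take the bonds one at a time. For the carbon-carbon bond the geometry has a C1-C2 distance of 2.02 Å at the transition state. The forecast of 2.05 Å for C1-C2 was 0.03 Å too long, which counts as a hit. At the product end this same contact has settled to a C1-C2 distance of 1.54 Å at the product end of the path. Across the ring, the calculation finds an O5-C3 distance of 2.05 Å at the transition state. On that oxygen-carbon contact, the forecast of 2.75 Å for O5-C3 was 0.70 Å too long.

Lengths are one way of asking how far the bonds have come; bond orders are another. A word on definitions: the charges are IAO charges and the bond orders are of Wiberg's kind, in the IAO basis, at B3LYP-D3(BJ)/def2-SVP. On that scale C1-C2 has covered 50% of the way to its product bond order at the transition state, and O5-C3 has covered 40% of the way to its product bond order. The bonds inside the two partners are in transit as well: we read a bond order of 1.35 for C1-C6, a bond order of 1.38 for C6-C8 and a bond order of 1.45 for C8-O5. In partner B the saddle point shows a bond order of 1.37 for C2-C3. As for electrons moving between the fragments, partner A has taken up 0.22 e of charge at the transition state. Averaging over the ring closure, the two forming bonds have made 45% of their change in bond order on average at the transition state. Concerning the place of the saddle point along the path, the blind forecast that the transition state would be early does not hold: the transition state is central.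

What is left is the height of the saddle point. Before we write any energy on the board we state the convention: what follows is free energy (harmonic, 1 M) at ωB97M-V/def2-TZVP on geometries from B3LYP-D3(BJ)/def2-SVP in the gas phase wherever nothing else is named, with each barrier counted from the separated molecules. The overall change is a -11.3 kcal/mol reaction energy in free energy (harmonic, 1 M) between the separate, relaxed molecules of the two sides at ωB97M-V/def2-TZVP//B3LYP-D3(BJ)/def2-SVP in the gas phase. A continuum around the molecules is also worth a look: going from the gas phase to the SMD (solvation model based on density) continuum model of acetonitrile at B3LYP-D3(BJ)/def2-SVP, in electronic energy, moves the barrier, counted from the separated molecules, by 0.2 kcal/mol, which counts as about the same. Then the climb itself, for which the computed result is a barrier in free energy (harmonic, 1 M) above the separated molecules at ωB97M-V/def2-TZVP//B3LYP-D3(BJ)/def2-SVP in the gas phase that comes to 45.8 kcal/mol. The blind forecast of 25.0 kcal/mol for the barrier in free energy (harmonic, 1 M) above the separated molecules at ωB97M-V/def2-TZVP//B3LYP-D3(BJ)/def2-SVP in the gas phase was 20.8 kcal/mol too low.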